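Question: which bonds have to be made and broken in `O=[N+]([O-])c1cccc([S@@:3](=O)[O:5][CH2:4][C:6]#[CH:8])c1>>O=[N+]([O-])c1cccc([S@:3](=O)([CH:8]=[C:6]=[CH2:4])=[O:5])c1`, and what stands at the reacting atoms on each side?

As drawn, from left to right, this step is a [2,3] rearrangement of a propargyl sulfinate to an allenyl sulfone.

The bond to be made is C8-S3, and the bond to be broken is C4-O5. On the left stands the sulfinate ester. Its S3 carries a phenyl ring with a nitro group meta to the sulfur, one doubly bonded oxygen, and O5, which is singly bonded to S3 and links it to the propargyl chain. That chain runs from the methylene carbon C4 through C6 to the terminal alkyne carbon C8, which carries one hydrogen. S3 is drawn as a stereocentre on this side, with a lone pair as its fourth position.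

On the right stands the allenyl sulfone. Here S3 carries the aryl ring, two doubly bonded oxygens, one of them O5, and C8 as its carbon partner. The two oxygens are alike, so the sulfur of the product is no stereocentre as drawn. O5 has lost its carbon partner. C4 is now the terminal methylene of the allene, C6 its central carbon with no hydrogen, and C8 its sulfur-bearing end with one hydrogen.

C8-C6 drops from a triple to a double bond. C6-C4 rises to a double bond, and O5-S3 rises to a double bond. At the transition state, the reacting atoms S3, O5, C4, C6 and C8 form a ring of five atoms.

Only the level of the energy changes: the geometries are those of B3LYP-D3(BJ)/def2-SVP; reaction energies are differences between the reactant and the product, each at its lowest located minimum; the energies are electronic, in the gas phase. This step's reaction energy is -1.5 kcal/mol at B3LYP-D3(BJ)/def2-SVP and -15.8 kcal/mol at B3LYP-D3(BJ)/def2-TZVP: a shift of -14.3 kcal/mol. In this class, with 78 steps counted, the median shift is -14.3 kcal/mol, with eight of ten between -15.3 kcal/mol and -13.1 kcal/mol; this step is among those counted and lies inside that span. With a further step of this class in hand, the class's rule gives its reaction energy at B3LYP-D3(BJ)/def2-TZVP as the one at B3LYP-D3(BJ)/def2-SVP less 14.3 kcal/mol, give or take 1.2 kcal/mol, as far as that span reaches from the median; the margin tells how well the one level can stand in for the other in this class, not how accurate either is. On this step -1.5 kcal/mol less 14.3 kcal/mol gives -15.8 kcal/mol, which is the value computed at B3LYP-D3(BJ)/def2-TZVP to the tenth.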